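On seeing the structures, the forecaster thought of a ring coming apart in a single event. The reactant is `[OH:6][C@@H:2]1[CH2:5]N=COC1`, a six-membered ring that carries a hydroxyl group on C2, and the product is the open chain `[CH3:5]/N=C\OC[CH:2]=[O:6]`. Read off the drawings, the O6-H6 bond breaks, the C2-C5 bond breaks, and a new bond C5-H6 forms. C5 ends as a methyl group on nitrogen. C2 ends as the carbon of an aldehyde.

What would such a transfer cost? The forecaster reasoned that a hydrogen handed from oxygen to carbon with no double bond between them to relay the electrons would be electronically poorly matched. It mistakenly thought that the nitrogen lone pair beside C5 might steady negative character growing there (a lone pair is a donor and repels such charge), and it also thought that the incipient carbonyl might steady the other end. With no pi system bridging the two ends, the forecaster expected the step to miss the ease of a true pericyclic hydrogen shift. How would the saddle point look? The forecaster expected the carbon-carbon bond to be stretched beyond a normal single bond, since it thought that the push would come from forming the carbonyl and opening the ring. The hydrogen should lie roughly midway between oxygen and carbon, with its bond to oxygen lengthened. Breaking and making were both expected to be under way and neither complete, and from this the forecaster concluded that the transition state would be central.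

What has to be known to begin with is the geometry. In the reactant the optimised structure has O6-H6 at 0.97 Å at the reactant end of the path and C2-C5 at 1.53 Å. Where does the hydrogen stand at the saddle point? There the reacting atoms form a ring of four atoms, with O6-H6 at 1.36 Å at the transition state. On that distance, the forecast of 1.30 Å for O6-H6 was 0.06 Å too short, which counts as a hit. Its distance to the receiving carbon is the next thing to ask, and the same structure has C5-H6 at 1.40 Å. How much has the ring bond opened? The saddle point shows C2-C5 at 1.98 Å. The forecast of 2.15 Å for C2-C5 was 0.17 Å too long.

Lengths alone do not say how much bonding remains, and a convention is needed: by bond order is meant the Wiberg bond order in the IAO basis, by charge the IAO charge, at B3LYP-D3(BJ)/def2-SVP. By that count, O6-H6 stands at 76% of its change in bond order at the transition state. Further, C2-C5 stands at 56% of its change in bond order, and C5-H6 stands at 27% of its change in bond order. The carbonyl end is described by an O6-C2 bond order of 1.16. Which atoms move in the reactive mode? The saddle point has a single imaginary frequency of 1998i cm-1; in it C5-H6 makes up 55% of the stretching of the three forming and breaking bonds in the imaginary mode, and O6-H6 makes up 44% of the stretching of the three forming and breaking bonds in the imaginary mode. As for the course of the path, the path runs in one stage. What does the mean of the three bonds say? In the calculation, on average the three forming and breaking bonds stand at 53% of their change in bond order at the transition state. Regarding where the saddle point sits: the blind forecast that the transition state would be central holds: the saddle point is central.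

How high is it? An energy needs its frame: barriers are counted from the minimum at the reactant end of the path; unless something else is named they are given in electronic energy, in the gas phase, at M06-2X/def2-TZVP//B3LYP-D3(BJ)/def2-SVP. The fragmentation comes with a 21.4 kcal/mol reaction energy in electronic energy between the minima at the two ends of the path at M06-2X/def2-TZVP//B3LYP-D3(BJ)/def2-SVP in the gas phase. Does the height hang on the functional? One check gives a 92.5 kcal/mol barrier in electronic energy above the minimum at the reactant end of the path at ωB97M-V/def2-TZVP//B3LYP-D3(BJ)/def2-SVP in the gas phase. The reference value is a 92.7 kcal/mol barrier in electronic energy above the minimum at the reactant end of the path at M06-2X/def2-TZVP//B3LYP-D3(BJ)/def2-SVP in the gas phase. Set against this number, the blind forecast of 58.0 kcal/mol for the barrier in electronic energy above the minimum at the reactant end of the path at M06-2X/def2-TZVP//B3LYP-D3(BJ)/def2-SVP in the gas phase was 34.7 kcal/mol too low.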